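How high is the barrier of this step, and how far does the figure depend on the kind of calculation?

Start with the groups at the reacting atoms in `O[CH:3]=[CH2:1].C=[C:2](C)[C:5](=O)CC>>C=[C:2](C)[CH:3](O)[CH2:1][C:5](=O)CC`. One reactant, `[CH2:1]=[CH:3]O`, is vinyl alcohol: C1 and C3 are joined by a double bond, C1 is a methylene end with two hydrogens, and C3 carries one hydrogen and the hydroxyl group. The other reactant, `C=[C:2](C)[C:5](=O)CC`, is a ketone. Its carbonyl carbon, C5, bears the oxygen and an ethyl group, and it has a single bond to C2. C2 is an alkene carbon: it carries a methyl group and a double bond to a methylene end, and that double bond stays as drawn through the step. Its class: steps of two public data sets, computed anew, in which bonds between the same elements form, break and change their order in the same pattern.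

Now the changes between the labelled atoms. Two bonds form and one breaks. C5-C2 breaks, which parts the carbonyl carbon from the alkene carbon. C1-C5 forms, joining the methylene end of vinyl alcohol to the carbonyl carbon. C3-C2 forms, joining the hydroxyl-bearing carbon to the alkene carbon. C3-C1 drops to a single bond. Every hydrogen stays on the atom that carries it as drawn. At the saddle point the reacting atoms C1, C3, C2 and C5 form a ring of four atoms. In the product, `C=[C:2](C)[CH:3](O)[CH2:1][C:5](=O)CC`, the two carbons of vinyl alcohol stand between C2 and C5: C3 now bears the hydroxyl group, one hydrogen and the alkene carbon C2, and C1 is a methylene link to the ketone carbon C5.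

Electronic energies in the gas phase, barriers from the separated molecules; both levels on geometries from B3LYP-D3(BJ)/def2-SVP. This step's barrier reads 63.5 kcal/mol at M06-2X/def2-TZVP and 63.4 kcal/mol at ωB97M-V/def2-TZVP, a move by -0.1 kcal/mol. The 189 steps of its class computed alike show +0.1 kcal/mol in the median for that change, eight of ten between -1.0 kcal/mol and +1.5 kcal/mol: this step lies inside that span. The class's median move, +0.1 kcal/mol, is small: what counts on a next step of this class computed alike is the allowance: the barrier at M06-2X/def2-TZVP with the median added came within 1.4 kcal/mol of the barrier at ωB97M-V/def2-TZVP in eight of ten or more of these steps. For this step the sum is 63.6 kcal/mol and the barrier at ωB97M-V/def2-TZVP 63.4 kcal/mol: 0.2 kcal/mol apart, within the allowance; with nothing added the two barriers lie 0.1 kcal/mol apart; this step is one of the 189 steps counted.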